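In the case under discussion, `N#Cc1ccc(/[N:4]=[CH:2]/[O:8][c:6]2ccccc2)cc1>>N#Cc1ccc([N:4]([CH:2]=[O:8])[c:6]2ccccc2)cc1`, the groups at the reacting atoms can be read directly from the drawing. N4 carries a benzene ring with a cyano group para to the point of attachment, and N4 bears no hydrogen. A double bond joins N4 to C2. C2 carries a single hydrogen and O8, and has no carbon substituent. O8 is joined to C6, a ring carbon of a phenyl group that has no substituent of its own. The reactant has two benzene rings, one at each end of a chain that runs from C6 through O8 and C2 to N4, and the cyano group stands on the ring at the nitrogen end. No atom in the drawing has a formal charge, and the reactant and product are isomers: one molecule rearranges, with no partner involved. In this step the phenyl ring migrates from oxygen to nitrogen: C6-O8 breaks and C6-N4 forms. O8-C2 rises to a double bond, and C2-N4 drops to a single bond. The product is a formamide: N4 now bears both benzene rings and C2, while C2 bears a double bond to O8 along with its hydrogen.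

We have computed 54 reactions of this reaction's class ourselves and counted them into a card (a summary in numbers, counted over reactions of one class); as drawn, each of them is a Chapman rearrangement; these reactions all start from an imidate with an aromatic ring on its oxygen and a carbon group on its nitrogen. The level is ωB97M-V/def2-TZVP//B3LYP-D3(BJ)/def2-SVP in the gas phase, the energies are electronic, and a barrier counts from the minimum at the reactant end of the path. From 39.5 kcal/mol to 46.8 kcal/mol run the middle eight tenths of the card's barriers; the median of all is 44.4 kcal/mol. Estimating each member by the median of all the others gives a mean absolute error of 2.8 kcal/mol, and 39% of the members come out within two kcal/mol. Made without this reaction, the estimate is 44.3 kcal/mol. 46.9 kcal/mol is the barrier from this reaction's own calculation. Among the card's barriers this one lies at the upper edge of the span that holds eight of ten, within 0.1 kcal/mol of that end. Estimate and calculation lie 2.6 kcal/mol apart, the estimate too low; on the mean the card errs by 2.8 kcal/mol, so this miss is about as large. At the saddle point, in eight of ten of the card's reactions C6-N4 measures between 1.80 Å and 1.93 Å; the card's estimate is 1.89 Å, the calculated length 1.93 Å; in eight of ten of the card's reactions C6-O8 measures between 1.68 Å and 1.82 Å; the card's estimate is 1.77 Å, the calculated length 1.82 Å.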